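When someone quotes "the barrier" of this step, which number do they mean?

Let's start with the ring of atoms in which the bonds change, five atoms in all, and read them off the step as drawn: `C[C:2](C)=[N+:3]=[N-:7].c1coc([C:6]#[CH:9])n1>>C[C:2]1(C)[N:3]=[N:7][C:6](c2ncco2)=[CH:9]1`. Going round the ring, they are C2, N3, N7, C6 and C9.

The step drawn here, read from left to right, is a 1,3-dipolar cycloaddition of a diazo compound to an alkyne.

Look at each partner in turn. In `C[C:2](C)=[N+:3]=[N-:7]`, C2 carries two methyl groups and is bonded to N3, and N3 is bonded to the terminal nitrogen N7. N3 bears a formal positive charge and N7 a formal negative one. In `[CH:9]#[C:6]c1ncco1`, C6 carries the oxazole ring, and C9 is the terminal carbon with its hydrogen.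

Two bonds form, C2-C9 and N7-C6. C2-N3 drops to a single bond. C9-C6 is drawn triple on the left and double on the right. Both formal charges are gone from the product, `CC1(C)C=C(c2ncco2)N=N1`, where the five atoms make a closed ring.

That is the bookkeeping of the structures. Now your question can be split into smaller ones. How high does the saddle point lie above the two separated molecules? Does that figure stay put when the method changes? What happens when a continuum of solvent surrounds the molecules?

For any figure at all, a convention is needed. Here, energies are given in electronic energy at ωB97M-V/def2-TZVP//B3LYP-D3(BJ)/def2-SVP in the gas phase, unless something else is named, and a barrier is counted from the separated molecules.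

On that convention, the step has a barrier of 9.3 kcal/mol in electronic energy above the separated molecules at ωB97M-V/def2-TZVP//B3LYP-D3(BJ)/def2-SVP in the gas phase.

Now take the question of method. Keeping the structures of the saddle point and of the minima on both sides as B3LYP-D3(BJ)/def2-SVP gave them, the barrier in electronic energy above the separated molecules in the gas phase is 6.4 kcal/mol at B3LYP-D3(BJ)/def2-SVP, 11.7 kcal/mol at B3LYP/6-31G(d), 8.3 kcal/mol at M06-2X/6-31G(d), 5.6 kcal/mol at PBE0-D3(BJ)/def2-SVP and 9.3 kcal/mol at ωB97M-V/def2-TZVP.

Each of these can also be read as a shift from the level that supplied the geometries. Take the smallest basis first: in electronic energy in the gas phase, the change from B3LYP-D3(BJ)/def2-SVP to B3LYP/6-31G(d)//B3LYP-D3(BJ)/def2-SVP raises the barrier, counted from the separated molecules, by 5.3 kcal/mol (this shift includes the effect of dropping the dispersion correction).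

Next, in electronic energy in the gas phase, the change from B3LYP-D3(BJ)/def2-SVP to M06-2X/6-31G(d)//B3LYP-D3(BJ)/def2-SVP raises the barrier, counted from the separated molecules, by 1.9 kcal/mol.

The remaining comparison is this one: in electronic energy in the gas phase, the change from B3LYP-D3(BJ)/def2-SVP to PBE0-D3(BJ)/def2-SVP//B3LYP-D3(BJ)/def2-SVP moves the barrier, counted from the separated molecules, by 0.8 kcal/mol, which counts as about the same.

The surroundings come last, with four shifts to read one at a time. For the first solvent, going from the gas phase to a conductor-like polarizable continuum model of acetonitrile at B3LYP-D3(BJ)/def2-SVP, in electronic energy, moves the barrier, counted from the separated molecules, by 0.8 kcal/mol, which counts as about the same.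

With the second model of that solvent, going from the gas phase to the SMD (solvation model based on density) continuum model of acetonitrile at B3LYP-D3(BJ)/def2-SVP, in electronic energy, lowers the barrier, counted from the separated molecules, by 1.4 kcal/mol.

Turning to the other solvent, going from the gas phase to a conductor-like polarizable continuum model of toluene at B3LYP-D3(BJ)/def2-SVP, in electronic energy, moves the barrier, counted from the separated molecules, by 0.3 kcal/mol, which counts as about the same.

With its second model, going from the gas phase to the SMD (solvation model based on density) continuum model of toluene at B3LYP-D3(BJ)/def2-SVP, in electronic energy, moves the barrier, counted from the separated molecules, by 0.5 kcal/mol, which counts as about the same.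

So much for the climb; what remains is where the step leads.

The path has a reaction energy of -51.9 kcal/mol in electronic energy between the minima at the two ends of the path at B3LYP-D3(BJ)/def2-SVP in the gas phase.

The step shows a reaction energy of -58.0 kcal/mol in electronic energy between the minima at the two ends of the path at ωB97M-V/def2-TZVP//B3LYP-D3(BJ)/def2-SVP in the gas phase.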